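Two molecules enter this step: `COC(=O)[N-:5][N+:9](C)=[CH2:7].c1cc([C:6]#[CH:3])co1>>COC(=O)[N:5]1[N:9](C)[CH2:7][CH:3]=[C:6]1c1ccoc1`. The forecaster reasoned that the ester group on N5 would pull electron density out of the anionic nitrogen, and that this would damp the dipole's nucleophilicity and raise the barrier. The alkyne was thought to be only weakly activated. The furyl ring on C6 was expected to act as a modest donor and mainly to stabilise developing charge at C6 through conjugation. The forecaster judged the unsubstituted carbon C3 to be the more electrophilic end of the alkyne. Conjugation at C6 was expected to let N5-C6 stay quite long while C7-C3 should already be well developed. The forecaster assumed that bringing two molecules together would add a further cost in free energy through lost translational and rotational freedom. It reasoned that trading two pi bonds for two sigma bonds should make the step strongly exothermic, and that the transition state should come before the midpoint with both forming bonds still long. It concluded that the transition state would be early.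

The step drawn here, read from left to right, is a 1,3-dipolar cycloaddition of an azomethine imine to an alkyne. Partner A is `[CH2:7]=[N+:9](C)[N-:5]C(=O)OC`, which bears N5, C7 and N9, and partner B is `[CH:3]#[C:6]c1ccoc1`, which bears C3 and C6. C7 is a methylene end joined by a double bond to N9, which also carries a methyl group. C3 is the terminal alkyne carbon and C6 carries the furyl ring. Two bonds form as drawn, C7-C3 and N5-C6. C7-N9 drops to a single bond, and C3-C6 goes from a triple to a double bond. The drawn product holds a new five-membered ring with both nitrogens in it and the furyl ring outside it.

How high is the climb? Here the level is ωB97M-V/def2-TZVP//B3LYP-D3(BJ)/def2-SVP in the gas phase, energies are told in free energy (low modes after Grimme, 1 atm) and a barrier is measured from the separated molecules, save where something else is named. The balance of the whole step comes to a -42.6 kcal/mol reaction energy in free energy (low modes after Grimme, 1 atm) between the separate, relaxed molecules of the two sides at ωB97M-V/def2-TZVP//B3LYP-D3(BJ)/def2-SVP in the gas phase. The electronic profile has a 2.8 kcal/mol barrier in electronic energy above the separated molecules at B3LYP-D3(BJ)/def2-SVP in the gas phase. Deforming the two molecules has its price: the electronic distortion energy of partner A at B3LYP-D3(BJ)/def2-SVP in the gas phase, 11.2 kcal/mol, is larger than that of partner B, 7.9 kcal/mol. Set against it stands an electronic interaction energy of -16.4 kcal/mol between the two distorted partners at the transition state at B3LYP-D3(BJ)/def2-SVP in the gas phase. With the saddle point and the minima on both sides kept as optimised at B3LYP-D3(BJ)/def2-SVP, the barrier in free energy (low modes after Grimme, 1 atm) above the separated molecules in the gas phase comes to 17.0 kcal/mol at B3LYP-D3(BJ)/def2-SVP, 26.2 kcal/mol at B3LYP/6-31G(d), 20.5 kcal/mol at M06-2X/6-31G(d), 22.9 kcal/mol at ωB97X-D/6-311+G(d,p) and 23.1 kcal/mol at ωB97M-V/def2-TZVP. The blind forecast of 28.0 kcal/mol for the barrier in free energy (low modes after Grimme, 1 atm) above the separated molecules at ωB97M-V/def2-TZVP//B3LYP-D3(BJ)/def2-SVP in the gas phase lies 4.9 kcal/mol over the calculated value.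

Next comes the geometry of the crest. The forming carbon-carbon bond stands at a C7-C3 distance of 2.09 Å at the transition state. The forecast of 2.20 Å for C7-C3 is 0.11 Å longer than the calculated value and counts as a hit. For the nitrogen-carbon bond, the optimised structure has an N5-C6 distance of 2.64 Å. The forecast of 2.45 Å for N5-C6 is 0.19 Å shorter than the calculated value. The finished ring has a C7-C3 distance of 1.51 Å at the product end of the path and an N5-C6 distance of 1.42 Å.

Distances alone leave open how much bonding is present, and bond orders address that question. Bond orders are Wiberg bond orders in the IAO basis and charges are IAO charges, at B3LYP-D3(BJ)/def2-SVP. The two new bonds appear as C7-C3 with a bond order of 0.38 at the transition state and N5-C6 with a bond order of 0.14. The old multiple bonds appear as C7-N9 with a bond order of 1.37 and C3-C6 with a bond order of 2.46. C7-C3 has made 38% of its change in bond order, and N5-C6 has made 14% of its change in bond order. On average the two forming bonds stand at 26% of their change in bond order. The calculation assigns a synchronicity of 0.54 at the transition state. Along the path the bonds change in one stage, and at the transition state, C7-C3 is further along than N5-C6. As for the position of the crest along the path, the blind forecast that the transition state would be early holds: the transition state is early.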